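`C[C:4](C)([CH2:6]C(F)(F)F)[N+:7](C)(C)[O-:9]`

H6-O9 has to be made, and H6-C6 and C4-N7 have to be broken, in `C[C:4](C)([CH2:6]C(F)(F)F)[N+:7](C)(C)[O-:9]>>C[C:4](C)=[CH:6]C(F)(F)F.C[N:7](C)[OH:9]`. I read the left side. In `C[C:4](C)([CH2:6]C(F)(F)F)[N+:7](C)(C)[O-:9]`, C4 carries two methyl groups, C6 and N7. N7 carries two methyl groups of its own and O9. N7 has a formal positive charge and O9 a formal negative charge. C6 is a methylene carbon: it carries H6, a second hydrogen and the trifluoromethyl group.

Now the right side. `C[C:4](C)=[CH:6]C(F)(F)F` has a double bond between C4 and C6, and the trifluoromethyl group stays on C6. The fluorine atoms stay on their carbon. `C[N:7](C)[OH:9]` has N7 joined to its two methyl groups and to O9, and O9 holds the former H6. Both products are neutral as drawn. O9 is the atom that takes up H6, and C6 is the atom that gives it up. C4 keeps its two methyl groups and N7 keeps its own. C6-C4 rises to a double bond. As drawn, from left to right, this step is a Cope elimination.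

I fix my terms now. Unless something else is named, an energy here is an electronic energy at B3LYP-D3(BJ)/def2-SVP in the gas phase and a barrier is counted from the minimum at the reactant end of the path. By bond order is meant the Wiberg bond order in the IAO basis. I follow the path from the reactant end onward and take each question as it comes.

I look at the three bonds on my list: H6-O9, H6-C6 and C4-N7. 25% into the stretch of the path in which the bonds change, the electronic energy at B3LYP-D3(BJ)/def2-SVP in the gas phase stands at 5.4 kcal/mol above the minimum at the reactant end of the path; H6-O9 is 1.77 Å long (bond order 0.09), H6-C6 is 1.12 Å long (0.82), C4-N7 is 1.72 Å long (0.74).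

Where does the transition state lie? The transition state lies at 57% of the stretch of the path in which the bonds change. At that saddle point the climb comes out as a barrier that comes to 11.8 kcal/mol in electronic energy above the minimum at the reactant end of the path at B3LYP-D3(BJ)/def2-SVP in the gas phase. Beside it I place a barrier that comes to 19.9 kcal/mol in electronic energy above the minimum at the reactant end of the path at ωB97M-V/def2-TZVP//B3LYP-D3(BJ)/def2-SVP in the gas phase.

How far has each of H6-O9, H6-C6 and C4-N7 come at that saddle point? H6-O9, H6-C6 and C4-N7 are about equally far along at the transition state. Is the transition state early, central or late by bond order? The three forming and breaking bonds have made 48% of their change in bond order at the transition state, on average: by that measure (under 40% early, over 60% late) it is central; where it lies on the way, in per cent of the stretch, is another measure. Do H6-C6 and H6-O9 change together or one after the other? Along the path H6-C6 and H6-O9 change together. The path runs in one stage.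

I go on to O9 and H6, and to C4 and N7. 76% into the stretch of the path in which the bonds change, the electronic energy at B3LYP-D3(BJ)/def2-SVP in the gas phase stands at 3.6 kcal/mol above the minimum at the reactant end of the path; H6-O9 is 1.00 Å long (bond order 0.75), H6-C6 is 1.78 Å long (0.12), C4-N7 is 2.32 Å long (0.17). The point at 76% of that stretch is not the path's end: its energy stands 8.6 kcal/mol above the minimum at the product end of the path. The calculation gives a -5.0 kcal/mol reaction energy in electronic energy between the minima at the two ends of the path at B3LYP-D3(BJ)/def2-SVP in the gas phase.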